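Which groups sit on the reacting atoms? The step as drawn is `CC(=O)c1ccc([C@@H:1]([CH3:2])[O:4][CH:5]=[O:7])cc1>>CC(=O)c1ccc([CH:1]=[CH2:2])cc1.[O:4]=[CH:5][OH:7]`.

As drawn, from left to right, this step is an ester pyrolysis (syn elimination of an acid from a carboxylic or carbonic ester).

C1 carries one hydrogen, an aryl ring, O4 and C2. The aryl ring bears an acetyl group para to C1. C2 is a methyl carbon, and H2 is one of its three hydrogens. O4 is the ester oxygen and links C1 to C5, the formyl carbon. C5 carries one hydrogen and a double bond to O7.

What stands on each side? The left side is a single molecule, the formate ester `CC(=O)c1ccc([C@@H:1]([CH3:2])[O:4][CH:5]=[O:7])cc1`. The right side has two molecules. One is the ketone `[CH2:2]=[CH:1]c1ccc(C(C)=O)cc1`, whose vinyl group consists of C1 and C2. The other is formic acid, `[O:4]=[CH:5][OH:7]`, with O4 as its carbonyl oxygen and O7 as its hydroxyl oxygen, which holds H2.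

Which bonds change? H2 passes from C2 to O7: H2-C2 breaks and H2-O7 forms. C1-O4 breaks as well. C2-C1 rises to a double bond. O4-C5 rises to a double bond, and C5-O7 drops to a single bond. At the transition state the reacting atoms C1, C2, H2, O7, C5 and O4 form a ring of six atoms.

Each reaction energy is taken between the separate, relaxed molecules of the two sides; all energies are electronic energies in the gas phase; the geometries come from B3LYP-D3(BJ)/def2-SVP and stay the same at both levels.

For this step the calculation gives a reaction energy of 18.9 kcal/mol at B3LYP-D3(BJ)/def2-SVP and of 14.3 kcal/mol at B3LYP-D3(BJ)/def2-TZVP; that is a shift of -4.6 kcal/mol.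

In this class, with 220 steps counted, the same change of level shifts the reaction energy by -5.3 kcal/mol in the median, by -6.3 kcal/mol to -4.7 kcal/mol in eight of ten; this step, one of those counted, lies over that span.

On a further step of the class, take 5.3 kcal/mol off its reaction energy at B3LYP-D3(BJ)/def2-SVP to estimate the one at B3LYP-D3(BJ)/def2-TZVP, with a margin of 1.0 kcal/mol, as far as that span reaches from the median; the margin is on the shift between the two levels alone, not on how accurate either level is.

Worked on this step, 18.9 kcal/mol less 5.3 kcal/mol makes 13.6 kcal/mol; the value computed at B3LYP-D3(BJ)/def2-TZVP is 14.3 kcal/mol, 0.7 kcal/mol away, inside the margin; since the margin is the span's longer side, a step beyond the end nearer the median can still lie inside it.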